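In `N#CC/[CH:1]=[CH:3]/[CH2:5][B:6]1OCCO1>>N#CC[C@H:1]([CH:3]=[CH2:5])[B:6]1OCCO1`, the bond to be made is B6-C1 and the bond to be broken is B6-C5. As drawn, from left to right, this step is a 1,3-borotropic shift of an allylboron compound. The reactant `N#CC/[CH:1]=[CH:3]/[CH2:5][B:6]1OCCO1` is a neutral open chain of carbon atoms, with a cyano group at one end and a boron atom at the other. Its allyl unit consists of C1, C3 and C5: C1 and C3 are joined by a double bond, and C5 is a methylene carbon joined to C3 by a single bond. B6 stands on C5. B6 also belongs to a five-membered ring, in which it is bonded to two oxygen atoms, and these oxygen atoms are linked by a two-carbon bridge. C1 carries one hydrogen and a cyanomethyl group, whose methylene carbon lies between the cyano group and C1. C3 carries one hydrogen. The cyanomethyl group and C5 stand trans across the double bond. In the same step, C5-C3 rises to a double bond and C3-C1 drops to a single bond. One bond to boron thus forms and one breaks, and the reactant and product are isomers. The five-membered ring and the cyanomethyl group are drawn alike on both sides. In the product `[CH2:5]=[CH:3][C@@H:1](CC#N)[B:6]1OCCO1`, the new bond B6-C1 makes C1 a stereocentre, drawn as a single enantiomer, and C1 now bears hydrogen, boron, the cyanomethyl group and C3. C3 and C5 now form a vinyl group on C1, with C5 as its methylene end. Counted from the reactant at its lowest located minimum: electronic energies, gas phase, geometries from B3LYP-D3(BJ)/def2-SVP throughout. The barrier of this step: 39.4 kcal/mol at M06-2X/def2-TZVP; 41.1 kcal/mol at ωB97M-V/def2-TZVP; the move, +1.7 kcal/mol. Of its class 131 steps are computed alike: for them that move has a median of +1.5 kcal/mol, and eight of ten lie between +1.2 kcal/mol and +1.8 kcal/mol: this step lies inside that span. Add the class's median to a barrier at M06-2X/def2-TZVP: in eight of ten or more of these steps the sum lay within 0.3 kcal/mol of the barrier at ωB97M-V/def2-TZVP; on a next step of the class allow for as much. For this step the sum is 40.9 kcal/mol and the barrier at ωB97M-V/def2-TZVP 41.1 kcal/mol: 0.2 kcal/mol apart, within the allowance; with nothing added the two barriers lie 1.7 kcal/mol apart; this step is itself among the 131 steps counted.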